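The reacting atoms of `C[N:9]([C:1](c1ccco1)=[O:2])[Si:4](C)(C)C` form a chain: Si4 is bonded to N9, N9 to C1, and C1 to O2. N9 is a tertiary amide nitrogen: it carries a methyl group, the trimethylsilyl group through Si4, and the acyl carbon C1. C1 carries O2 as its carbonyl oxygen and, as its third substituent, a furan ring, joined through the ring carbon next to the ring oxygen. Si4 carries three methyl groups besides N9. The furan ring has five atoms, four carbons and one oxygen, and two carbon-carbon double bonds as drawn. The whole reaction is `C[N:9]([C:1](c1ccco1)=[O:2])[Si:4](C)(C)C>>C/[N:9]=[C:1](\c1ccco1)[O:2][Si:4](C)(C)C`. The step drawn here, read from left to right, is a 1,3-shift of a silyl group from nitrogen to oxygen.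

Reading the two sides atom by atom, one molecule goes in and one comes out, and the two are isomers: every atom of the left side stands on the right side, and neither side carries a formal charge. On the left, O2 has one neighbour, C1, and N9 has three. On the right, O2 has two neighbours, C1 and Si4, and N9 also has two, C1 and its methyl group. The bond Si4-O2 forms and the bond Si4-N9 breaks. N9-C1 rises to a double bond, and C1-O2 drops to a single bond. Of these four bonds, one forms, one breaks, and two change their order. The amide `C[N:9]([C:1](=[O:2])c1ccco1)[Si:4](C)(C)C` becomes the silyl imidate `C/[N:9]=[C:1](/[O:2][Si:4](C)(C)C)c1ccco1`, in which a carbon-nitrogen double bond stands where the carbonyl group stood. Si4 has four neighbours on both sides: its three methyl groups stay on it, and its fourth partner is exchanged, N9 for O2. Both of these partners are bonded to C1, so the silicon passes between two atoms of one and the same carbon centre. C1 has three neighbours on both sides: N9, O2 and the furan ring. The furan ring is drawn alike on both sides, and the methyl group stays on N9.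

How far a bond has come means the share that it has made of its change in Wiberg bond order between the path's two ends; energies are electronic, at B3LYP-D3(BJ)/def2-SVP, in the gas phase, counted from the minimum at the reactant end of the path. 16.4 kcal/mol up to the saddle point, +2.9 kcal/mol from end to end of the path. At the saddle point Si4-O2 measures 1.99 Å (bond order 0.41) and Si4-N9 measures 2.05 Å (bond order 0.45). The 75 steps of its class, computed alike, have a median of 50% for how far the two forming and breaking bonds have come at the saddle point, and eight of ten lie between 47% and 55%; here it is 49% on the mean: this step lies inside that span. Up to a reaction energy of +4.7 kcal/mol, their median, these steps make up the less uphill half, with saddle points at a median of 48%; the other half at 51%: in this class the bonds have come less far at the saddle points of the less uphill steps; this step is of the less uphill half. Beside two other classes computed alike, from the most downhill on, each with its median reaction energy and the median of how far the bonds have come at its saddle points: a 1,3-dipolar cycloaddition of an azomethine ylide to an alkyne, 123 steps: -67.2 kcal/mol, 21%; a [4+2] cycloaddition of an alpha-oxoketene with a carbonyl compound to a 1,3-dioxin-4-one, 91 steps: -23.1 kcal/mol, 24%; this step's class, 75 steps: +4.7 kcal/mol, 50%. On a next step of this step's class allow for 5 points to either side of the class's median: eight of ten or more of its steps lie within that; less far the less uphill that next step is.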